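`C[C@@:5]12CC[C@@H:9]([N:6]=[N:2]1)[N:4]=[N:7]2>>C[C:5]1=[N:2][N:6]=[CH:9]CC1.[N:4]#[N:7]`

`CS[C@H]1C[C@H:9]2[N:6]=[N:2][C@:5]1(C)[N:7]=[N:4]2>>CS[C@H]1C[CH:9]=[N:6][N:2]=[C:5]1C.[N:4]#[N:7]`

Read from left to right, both reactions drawn here are of one class: each is a retro-Diels-Alder loss of dinitrogen from the bridged adduct of an azine and an alkene or allene.

The single change between the two structures is one substituent: the bridge carbon bonded to C5 carries a hydrogen in the hydrogen member and a methylthio group in the methylthio member. Each reactant is a bicycle with C5 and C9 as its bridgeheads; C5 bears a methyl group and C9 a hydrogen. Three bridges of two atoms each join them: N2 and N6, doubly bonded to each other; N7 and N4, also doubly bonded to each other; and two carbons. The changed group therefore stands on a carbon next to C5, an atom that loses a bond, and that carbon is itself outside the labelled atoms. In both reactions two bonds break, C5-N7 and N4-C9, and none forms between atoms previously unbonded. N7-N4 rises to a triple bond, C5-N2 and C9-N6 each rise to a double bond, and N6-N2 drops to a single bond. The products are dinitrogen and a six-membered ring. In that ring C5 keeps its methyl group, and the methylthio group stays on the neighbouring carbon.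

The numbers compared are electronic energies at B3LYP-D3(BJ)/def2-SVP; either member's barrier starts from the reactant at its lowest located minimum; both media use one set of geometries, optimised in the gas phase; a gap is called only where it is larger than 1.0 kcal/mol.

The barriers in the gas phase are 9.8 kcal/mol for the hydrogen member and 8.5 kcal/mol for the methylthio member; the gap is 1.3 kcal/mol, and the lower barrier is the methylthio member's.

In a conductor-like polarizable continuum model of toluene the calculation gives 9.9 kcal/mol for the hydrogen member and 8.6 kcal/mol for the methylthio member; the gap is 1.3 kcal/mol, and the lower barrier is the methylthio member's.

Between the gas phase and the conductor-like model of toluene the two barriers move by +0.1 kcal/mol (the hydrogen member) and +0.1 kcal/mol (the methylthio member): taken as the methylthio member's barrier less the hydrogen member's, the gap is -1.3 kcal/mol before the change and after, the same to the tenth.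

Among 416 counted pairs that 385 reactions of the class form, a barrier's move has a median size of 1.0 kcal/mol, a gap's move one of 0.1 kcal/mol, and eight of ten gaps move by no more than 0.2 kcal/mol; of the 71 pairs whose gap is called in the gas phase, the order in the conductor-like model of toluene is the same in 58, the reverse in none and too close to call in 13; this pair is one of those counted.

If a further pair of this class is in question, the gap in the conductor-like model of toluene is usually found within 0.2 kcal/mol of the gap in the gas phase; the barriers themselves move at least twice as far: 1.0 kcal/mol in the median against 0.1 kcal/mol; none of these numbers says how accurate the continuum model is.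

This pair's gap moves by 0.0 kcal/mol, within the allowance of 0.2 kcal/mol; the methylthio member has the lower barrier in the gas phase and in the conductor-like model of toluene alike: the order holds.

How often such an estimate holds was counted on some computed cases of the class; for further cases it may hold less often.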